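Bonds to make and break in `C[B:6](C)[CH2:8][C:2](c1ccoc1)=[O:7]>>C[B:6](C)[O:7][C:2](c1ccoc1)=[CH2:8]`: B6-O7 has to form and B6-C8 has to break. The step drawn here, read from left to right, is a 1,3-shift of boron from carbon to oxygen in an alpha-boryl ketone.

Note to self on the reactant, `C[B:6](C)[CH2:8][C:2](=[O:7])c1ccoc1`: one neutral molecule with no formal charges anywhere. B6 carries three bonds, all to carbon: two methyl groups and the methylene carbon C8. C8 carries two hydrogens and is also bonded to C2, the carbonyl carbon. C2 is double-bonded to O7 and also carries a furan ring, a five-membered ring with one oxygen, attached through a ring carbon that is not a neighbour of the ring oxygen. The reacting atoms therefore make an open chain, B6, C8, C2, O7, with boron at one end and the carbonyl oxygen at the other.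

Four bonds change along that chain. B6-O7 forms, joining its two ends. B6-C8 breaks. C8-C2 rises to a double bond. C2-O7 drops to a single bond. The furan ring and both methyl groups stay attached where they were drawn, and reactant and product are isomers.

What is new in the product, `[CH2:8]=[C:2]([O:7][B:6](C)C)c1ccoc1`, a boron enolate: B6 now bears O7 beside its two methyl groups, O7 has two single bonds, one to B6 and one to C2, and C8 is a methylene end on a carbon-carbon double bond to C2, which keeps the furan ring.

Gas phase, electronic energies, barriers from the reactant at its lowest located minimum; the geometries come from B3LYP-D3(BJ)/def2-SVP. From B3LYP-D3(BJ)/def2-SVP to B3LYP-D3(BJ)/def2-TZVP this step's barrier goes from 9.4 kcal/mol to 11.2 kcal/mol: by +1.8 kcal/mol. For that change the class's median is +1.4 kcal/mol over 59 steps computed alike; eight of ten lie between +0.7 kcal/mol and +1.7 kcal/mol; this step lies over the upper end of that span. In eight of ten or more of these steps the class's median, added to the barrier at B3LYP-D3(BJ)/def2-SVP, gave the barrier at B3LYP-D3(BJ)/def2-TZVP to within 0.7 kcal/mol: on a next step of the class computed alike allow for that much. For this step the sum is 10.8 kcal/mol and the barrier at B3LYP-D3(BJ)/def2-TZVP 11.2 kcal/mol: 0.4 kcal/mol apart, within the allowance; the allowance is the longer of the span's two sides, so a step beyond the span's nearer end can still lie within the allowance; without the median added the miss is 1.8 kcal/mol; this step is itself among the 59 steps counted.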